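Three bonds are at stake in `CC(C)(c1ccc([N+](=O)[O-])cc1)[C:2]#[CH:9].Cl[B:8](Cl)[Cl:6]>>CC(C)(c1ccc([N+](=O)[O-])cc1)/[C:2](=[CH:9]/[Cl:6])[B:8](Cl)Cl`: C2-B8 and C9-Cl6 form, and B8-Cl6 breaks. C2-C9 is drawn triple on the left and double on the right. The step drawn here, read from left to right, is a haloboration of an alkyne, boron and the halogen adding to one side over four centres.

Partner A is `[CH:9]#[C:2]C(C)(C)c1ccc([N+](=O)[O-])cc1`, which bears C2 and C9, and partner B is `Cl[B:8](Cl)[Cl:6]`, which bears Cl6 and B8. C2 carries a carbon with two methyl groups and a para-nitrophenyl ring, and C9 carries a hydrogen. B8 holds three chlorines, and Cl6 is the one that moves over to C9. The hydrogen on C9 stays where it is, and so do the two other chlorines on B8. As drawn, B8 and Cl6 end on the same side of the C2-C9 double bond.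

Four atoms therefore do all the work: C2, C9, B8 and Cl6. Does the path stop at an intermediate, with boron attached to carbon and the chlorine still on its way? The path runs in two stages through a single transition state, with no minimum between them.

What do the three bonds look like at that single saddle point? The optimised structure has 1.73 Å for C2-B8 and 2.46 Å for C9-Cl6 and 1.93 Å for B8-Cl6 at the transition state. The ends of the path give the yardstick: C2-B8 at 1.57 Å and C9-Cl6 at 1.75 Å at the product end of the path, and B8-Cl6 at 1.75 Å at the reactant end of the path.

Lengths alone leave the progress of each bond open. The bond orders are of Wiberg's kind, in the IAO basis, at B3LYP-D3(BJ)/def2-SVP. How far has each of the three bonds come at the saddle point? C2-B8 has made 65% of its change in bond order at the transition state, C9-Cl6 has made 22% of its change in bond order, and B8-Cl6 has made 33% of its change in bond order. The drawn triple bond, for its part, stands at a C2-C9 bond order of 2.19. Where does that put the saddle point between the two ends? On average the three forming and breaking bonds stand at 40% of their change in bond order, and the saddle point is central.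

In what sequence do the bonds move along the path? Along the path C2-B8 changes before C9-Cl6, and along the path B8-Cl6 lags behind C2-B8. And the two bonds that share Cl6? Along the path C9-Cl6 and B8-Cl6 change together.

How high is the saddle point? Here the level is B3LYP-D3(BJ)/def2-TZVP//B3LYP-D3(BJ)/def2-SVP in the gas phase, energies are told in free energy (low modes after Grimme, 1 M) and a barrier is measured from the complex of the two partners, save where something else is named. For this step the calculation gives a barrier that comes to 27.2 kcal/mol in free energy (low modes after Grimme, 1 M) above the complex of the two partners at B3LYP-D3(BJ)/def2-TZVP//B3LYP-D3(BJ)/def2-SVP in the gas phase.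

Do the frontier orbitals pick out one partner as the giver of electrons? The gap from the HOMO of partner A to the LUMO of partner B at B3LYP-D3(BJ)/def2-SVP, 6.0 eV, and the gap from the HOMO of partner B to the LUMO of partner A at B3LYP-D3(BJ)/def2-SVP, 6.1 eV, are about the same.

What does it cost, in electronic energy, to bend each partner into its shape at the saddle point? The electronic distortion energy of partner A at B3LYP-D3(BJ)/def2-SVP in the gas phase, 18.2 kcal/mol, is smaller than that of partner B, 29.8 kcal/mol. Against that cost stands the attraction between the bent partners, and the 18.2 kcal/mol of electronic energy to distort partner A, the 29.8 kcal/mol of electronic energy to distort partner B and the electronic interaction energy of -33.2 kcal/mol between them add up to the barrier of 14.8 kcal/mol in electronic energy above the separated molecules at B3LYP-D3(BJ)/def2-SVP in the gas phase.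

Where does the step end, once Cl6 has settled on C9? The calculation places the product at a -6.5 kcal/mol reaction energy in free energy (low modes after Grimme, 1 M) between the minima at the two ends of the path at B3LYP-D3(BJ)/def2-TZVP//B3LYP-D3(BJ)/def2-SVP in the gas phase.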